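How high is the barrier for this step, `FC(F)(F)O[C:3](/[CH:5]=[CH:8]/CCCC[CH:4]=[CH2:2])=[CH2:7]>>FC(F)(F)O[C:3]1=[CH:5][C@H:8]2CCCC[C@@H:4]2[CH2:2][CH2:7]1`, and what does its transition state look like?

The forecaster judged that the terminal alkene between C4 and C2 would bring no activation of its own. The step drawn here, read from left to right, is an intramolecular Diels-Alder reaction.

Take the drawing slowly before going on with that reasoning. The conjugated stretch runs from C7 through C3 and C5 to C8. C3 carries the trifluoromethoxy group, and C7 and C2 are methylene ends. A chain of four methylene groups links C8 to C4. Two bonds form, C8-C4 and C7-C2. C4-C2 drops to a single bond, as do C8-C5 and C3-C7, while C5-C3 rises to a double bond. The product has two six-membered rings that share one bond, and the trifluoromethoxy group stays on its ring carbon.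

Now back to the barrier. The forecaster expected the trifluoromethoxy group to be only a weak donor because the trifluoromethyl group should drain the oxygen lone pair. It reasoned that there should be little polar acceleration. The tether was thought to lower the barrier somewhat against a bimolecular case. Bending the tether into shape should raise it a little. The forecaster concluded that these effects should give one definite figure for the barrier.

For the lengths, the forecaster reasoned that the oxygen on C3 should enlarge the orbital lobe on the neighbouring carbon C7. It reasoned that C2 should carry the larger lobe on its side too. The forecaster expected C7-C2 to be somewhat shorter than C8-C4 because C8-C4 would join two internal carbons and would have to close the tether ring. The forecaster judged that both lengths would lie above a formed single bond and below a non-bonded contact. It pictured the pi systems as only partly reorganized, and it concluded that the transition state should sit centrally along the path.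

With those expectations written down, we can turn to the calculation. The level is ωB97M-V/def2-TZVP//B3LYP-D3(BJ)/def2-SVP in the gas phase and the energies are given in electronic energy, unless something else is named; a barrier is counted from the reactant at its lowest located minimum. Over the whole step, the calculation arrives at a reaction energy in electronic energy between the separate, relaxed molecules of the two sides at ωB97M-V/def2-TZVP//B3LYP-D3(BJ)/def2-SVP in the gas phase that comes to -45.1 kcal/mol.

Does a surrounding continuum change the climb? Going from the gas phase to the SMD (solvation model based on density) continuum model of toluene at B3LYP-D3(BJ)/def2-SVP, in electronic energy, moves the barrier, counted from the reactant at its lowest located minimum, by 0.2 kcal/mol, which counts as about the same. Going from the gas phase to the SMD (solvation model based on density) continuum model of acetonitrile at B3LYP-D3(BJ)/def2-SVP, in electronic energy, moves the barrier, counted from the reactant at its lowest located minimum, by 0.5 kcal/mol, which counts as about the same.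

Now the height itself, across the methods. Keeping the structures of the saddle point and of the minima on both sides as B3LYP-D3(BJ)/def2-SVP gave them, the barrier in electronic energy above the reactant at its lowest located minimum in the gas phase is 19.4 kcal/mol at B3LYP-D3(BJ)/def2-SVP, 26.6 kcal/mol at B3LYP/6-31G(d), 21.9 kcal/mol at M06-2X/6-31G(d), 26.9 kcal/mol at ωB97X-D/def2-TZVP and 25.9 kcal/mol at ωB97M-V/def2-TZVP. The blind forecast of 26.0 kcal/mol for the barrier in electronic energy above the reactant at its lowest located minimum at ωB97M-V/def2-TZVP//B3LYP-D3(BJ)/def2-SVP in the gas phase lies 0.1 kcal/mol over the calculated value and counts as a hit.

Next, look at the saddle point. This path is the trans one: the two rings meet at a reacting carbon-carbon bond, and at the saddle point the two atoms on its carbons that lie in neither ring are on opposite sides of that bond. The structure has a single imaginary frequency of 489i cm-1. Of the stretching of the two forming bonds in the imaginary mode, C8-C4 makes up 43%. The path runs in one stage.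

Take the bond that closes the tether ring. The optimised saddle point has C8-C4 measuring 2.32 Å at the transition state, against C8-C4 measuring 1.54 Å at the product end of the path. The blind forecast of 2.32 Å for C8-C4 at the transition state is exactly the calculated value and counts as a hit.

Turning to the other new bond, the same structure has C7-C2 measuring 2.24 Å, against C7-C2 measuring 1.53 Å at the product end of the path. The blind forecast of 2.25 Å for C7-C2 at the transition state is 0.01 Å longer than the calculated value and counts as a hit.

That leaves the look of the transition state, and for this we need bond orders. The charges are IAO charges and the bond orders are of Wiberg's kind, in the IAO basis, at B3LYP-D3(BJ)/def2-SVP. The bond order of C8-C4 at the transition state, 0.31, is smaller than that of C7-C2, 0.37. Around the old conjugated stretch, the saddle point shows a bond order of 1.33 for C5-C3 at the transition state, a bond order of 1.51 for C8-C5 and a bond order of 1.49 for C3-C7. The alkene end shows a bond order of 1.55 for C4-C2.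

How far along is each new bond? C8-C4 stands at 32% of its change in bond order, and C7-C2 stands at 36% of its change in bond order. The two forming bonds have made 34% of their change in bond order on average, with a synchronicity of 0.93 at the transition state. At the transition state, C7-C2 and C8-C4 are about equally far along. The blind forecast that the transition state would be central does not hold: the saddle point is early.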